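The forecaster's first look goes to this step: `CS[C:3](=[S:4])[O:2][C:6]1(C#N)CCC[CH2:1]1>>CS[C:3]([SH:4])=[O:2].N#C[C:6]1=[CH:1]CCC1`. The step drawn here, read from left to right, is a Chugaev elimination.

I read the drawing with the same eyes. C6 sits in a ring of five atoms. It carries the cyano group and O2. O2 is bonded to C3, and C3 bears the thione sulfur S4 and a methylthio group. C1 is the ring neighbour of C6, and it carries H1. So I commit to the drawn changes. H1-S4 forms. H1-C1 breaks. C6-O2 breaks. C1-C6 rises to a double bond, O2-C3 rises to a double bond, and C3-S4 drops to a single bond.

The forecaster reasoned that all of this would happen in one concerted passage through a six-membered cyclic transition state. It reasoned that the thione sulfur should be a good acceptor for the hydrogen. The forecaster expected that sulfur to lower the barrier. It argued that the tertiary centre bearing the cyano group should lower the barrier further. From there it guessed a figure for the barrier. It expected a strongly stretched carbon-oxygen bond at the transition state. It expected a long sulfur-hydrogen bond too, with the hydrogen roughly midway in transfer. The forecaster concluded that the transition state would be central.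

Now I go to the calculation, and I take the geometry before anything else. The calculation finds a saddle point with a single imaginary frequency of 342i cm-1. I begin with the bond to O2. The optimised reactant has C6-O2 at 1.45 Å at the reactant end of the path. The saddle point has C6-O2 at 2.09 Å at the transition state. The forecast of 2.00 Å for C6-O2 turned out 0.09 Å too short, which counts as a hit.

Next I look at the sulfur. The product end of the path has H1-S4 at 1.35 Å at the product end of the path, and the saddle point has H1-S4 at 1.92 Å at the transition state. The forecast of 1.62 Å for H1-S4 turned out 0.30 Å too short.

What about the bond that the hydrogen leaves? I find H1-C1 at 1.10 Å at the reactant end of the path and then H1-C1 at 1.19 Å at the transition state.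

Lengths alone leave me short of a measure of progress, so I need one. By bond order is meant the Wiberg bond order in the IAO basis, by charge the IAO charge, at B3LYP-D3(BJ)/def2-SVP. The three bonds of the drawn change stand at a C6-O2 bond order of 0.29 at the transition state, an H1-C1 bond order of 0.67 and an H1-S4 bond order of 0.23. C3 has an O2-C3 bond order of 1.49 and a C3-S4 bond order of 1.33. In the ring, the saddle point has a C1-C6 bond order of 1.20.

How far has each bond come? C6-O2 has covered 67% of the way to its product bond order. H1-C1 has covered 28% of the way to its product bond order. H1-S4 has covered 24% of the way to its product bond order. On average the three forming and breaking bonds stand at 40% of their change in bond order. The blind forecast that the transition state would be central does not hold: the saddle point is early. The path runs in one stage.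

I check the motion of the saddle point itself. C6-O2 makes up 48% of the stretching of the three forming and breaking bonds in the imaginary mode. H1-S4 makes up 40% of the stretching of the three forming and breaking bonds in the imaginary mode. H1-C1 makes up 12% of the stretching of the three forming and breaking bonds in the imaginary mode.

One atom remains for me to check. O2 carries -0.31 e on O2 at the reactant end of the path and -0.43 e on O2 at the transition state.

Now I need energies. Energies are given in electronic energy at ωB97M-V/def2-TZVP//B3LYP-D3(BJ)/def2-SVP in the gas phase and a barrier is counted from the minimum at the reactant end of the path, unless something else is named. I take the two ends of the path to begin with, and the calculation gives a reaction energy that comes to -2.6 kcal/mol in electronic energy between the minima at the two ends of the path at ωB97M-V/def2-TZVP//B3LYP-D3(BJ)/def2-SVP in the gas phase. Then comes the climb, and for it I have a barrier that comes to 35.4 kcal/mol in electronic energy above the minimum at the reactant end of the path at ωB97M-V/def2-TZVP//B3LYP-D3(BJ)/def2-SVP in the gas phase. The blind forecast of 33.0 kcal/mol for the barrier in electronic energy above the minimum at the reactant end of the path at ωB97M-V/def2-TZVP//B3LYP-D3(BJ)/def2-SVP in the gas phase turned out 2.4 kcal/mol too low.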